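`COC(=O)[c:6]1[n:1][n:8][n:4](-c2ccc(Br)cc2)[n:7]1`

Two substituents stand on the reacting atoms of this step: C6 carries a methyl ester group through its carbonyl carbon, and N4 carries a para-bromophenyl group. The step as drawn is `COC(=O)[c:6]1[n:1][n:8][n:4](-c2ccc(Br)cc2)[n:7]1>>COC(=O)[C:6]#[N+:7][N-:4]c1ccc(Br)cc1.[N:1]#[N:8]`. The step drawn here, read from left to right, is a loss of dinitrogen from a 2-substituted tetrazole to a nitrile imine.

The reactant holds a ring of five members, one carbon and four nitrogens. In ring order these are C6, N1, N8, N4 and N7, with N7 bonded back to C6. N1, N8 and N7 carry no substituent, and the reactant is drawn with no formal charges. One molecule stands on the left of the arrow and two stand on the right: the open-chain nitrile imine and dinitrogen.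

On the product side, the ring bonds C6-N1 and N4-N8 are gone. Those two breaks lie on either side of the adjacent pair N1 and N8, and this pair makes up the dinitrogen molecule, drawn with a triple bond between its two atoms. The nitrile imine is an unbranched sequence in its core: the ester carbonyl carbon is bonded to C6, C6 is joined to N7 by a triple bond, N7 is bonded to N4, and N4 bears the para-bromophenyl group. Its drawing places a positive formal charge on N7 and a negative formal charge on N4. No pair of atoms on the product side is bonded that was unbonded in the ring.

Electronic energies in the gas phase are used throughout; each reaction energy is taken between the separate, relaxed molecules of the two sides; one set of geometries, optimised at B3LYP-D3(BJ)/def2-SVP, serves both levels. This step's reaction energy is 13.7 kcal/mol at B3LYP/def2-SVP and 17.3 kcal/mol at B3LYP-D3(BJ)/def2-SVP, a shift of +3.6 kcal/mol. In this class, with 274 steps counted, the same change of level shifts the reaction energy by +3.6 kcal/mol in the median, by +2.9 kcal/mol to +4.3 kcal/mol in eight of ten; this step, one of those counted, lies inside that span. For a further step in this class, add 3.6 kcal/mol to its reaction energy at B3LYP/def2-SVP to estimate the one at B3LYP-D3(BJ)/def2-SVP, give or take 0.7 kcal/mol (how far that span reaches from its median); that margin is on the change of level alone. Worked on this step, 13.7 kcal/mol plus 3.6 kcal/mol makes 17.3 kcal/mol: the value at B3LYP-D3(BJ)/def2-SVP, to the tenth.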